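`C/[CH:5]=[CH:8]\O.N[NH:7][CH:6]=O`

Notes to self, reading the drawing: C5 carries a methyl group and C8 a hydroxyl group on the double bond of the enol, and in the other molecule N7 stands between an amino group and the formyl carbon C6: `C/[CH:5]=[CH:8]\O.N[NH:7][CH:6]=O>>C[C@@H:5]([CH:6]=O)[C@H:8](O)[NH:7]N`. Sorted by what happens to the bonds, this step stands with steps that start from two molecules, from a public data set, recomputed at one level, in which likewise a carbon-carbon bond forms, a carbon-nitrogen bond forms, a carbon-nitrogen bond breaks and a carbon-carbon double bond becomes a single bond. Of a structure only the changing bonds, and which of them have an atom in common, decide on membership; 10 non-hydrogen atoms is the largest member's size. The enol `C/[CH:5]=[CH:8]\O` is a chain of three carbons ending in C8, with one hydrogen each on C5 and C8, and the methyl and hydroxyl groups are cis across the C8-C5 double bond as drawn. Its partner `N[NH:7][CH:6]=O` is formyl hydrazine: C6 has one hydrogen and a double bond to oxygen, and its single bond goes to N7, which has one hydrogen and the amino group. Two bonds form, C5-C6 and C8-N7. N7-C6 breaks, and C8-C5 drops to a single bond. At the saddle point C5, C6, N7 and C8 make up a ring of four atoms. What is new in `C[C@@H:5]([CH:6]=O)[C@H:8](O)[NH:7]N`: C5 bears the formyl group beside its methyl group, C8 bears N7 with its amino group beside the hydroxyl group, and both carbons are stereocentres as drawn. Measured from the separated molecules, the two barriers share one level, B3LYP-D3(BJ)/def2-SVP in the gas phase, which also gave geometries and harmonic frequencies; in this class two molecules meet at the saddle point. At absolute zero the vibrations still hold energy, the zero-point energy; its change up to the saddle point corrects the electronic barrier. With zero-point energy the barrier of this step reads 45.3 kcal/mol, in electronic energy 43.6 kcal/mol: they differ by the correction, +1.7 kcal/mol. 210 steps counted for the class: a median correction of +1.1 kcal/mol, four in five between +0.3 kcal/mol and +1.9 kcal/mol; this step's correction lies inside that range. A margin of 0.8 kcal/mol around the electronic barrier plus 1.1 kcal/mol took in at least four in five of these steps: keep it for a further step. Tried on this step: 43.6 kcal/mol and 1.1 kcal/mol add up to 44.7 kcal/mol; the calculation gives 45.3 kcal/mol: 0.6 kcal/mol off, inside the margin.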